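Look at the two partners before anything else. In `C1C[N+:8]([O-:5])=[CH:3]C1` you have a five-membered ring. N8 carries O5 and is double-bonded to C3. C3 holds one hydrogen and a ring methylene, and a second ring methylene sits on N8. As drawn, N8 bears the positive charge and O5 the negative one. What does the other partner bring? In `C[N:2]=[CH2:6]`, N2 carries a methyl group and a double bond to C6, and C6 is a methylene end.

Now the step as drawn: `C1C[N+:8]([O-:5])=[CH:3]C1.C[N:2]=[CH2:6]>>C[N:2]1[O:5][N:8]2CCC[C@H:3]2[CH2:6]1`. What has to change? Two bonds form, C3-C6 and O5-N2. C3-N8 drops to a single bond, and C6-N2 drops to a single bond too. The methyl group stays on N2, and the new product `CN1C[C@@H]2CCCN2O1` holds two fused five-membered rings.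

As drawn, from left to right, this step is a 1,3-dipolar cycloaddition of a nitrone to an imine. This way round is computed here as a rival to the other one; whether partners of these two kinds take it in an experiment is not said here.

The saddle point on this path has the exo shape. How high does it stand? And which number do you call its barrier? You need a convention to begin with: energies are given in electronic energy at ωB97M-V/def2-TZVP//B3LYP-D3(BJ)/def2-SVP in the gas phase, unless something else is named, and a barrier is counted from the separated molecules. For this saddle point the calculation gives a barrier in electronic energy above the separated molecules at ωB97M-V/def2-TZVP//B3LYP-D3(BJ)/def2-SVP in the gas phase that comes to 21.6 kcal/mol.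

What happens if you keep the geometries and change the method? With the saddle point and the minima on both sides kept as optimised at B3LYP-D3(BJ)/def2-SVP, the barrier in electronic energy above the separated molecules in the gas phase comes to 15.3 kcal/mol at B3LYP-D3(BJ)/def2-SVP, 15.2 kcal/mol at B3LYP-D3(BJ)/6-31G(d), 17.9 kcal/mol at M06-2X/6-31G(d), 22.1 kcal/mol at ωB97X-D/def2-TZVP and 21.6 kcal/mol at ωB97M-V/def2-TZVP. Now set these against the level that produced those geometries, one at a time. In electronic energy in the gas phase, the change from B3LYP-D3(BJ)/def2-SVP to B3LYP-D3(BJ)/6-31G(d)//B3LYP-D3(BJ)/def2-SVP moves the barrier, counted from the separated molecules, by 0.1 kcal/mol, which counts as about the same. Next, in electronic energy in the gas phase, the change from B3LYP-D3(BJ)/def2-SVP to M06-2X/6-31G(d)//B3LYP-D3(BJ)/def2-SVP raises the barrier, counted from the separated molecules, by 2.6 kcal/mol. The third comparison runs like this: in electronic energy in the gas phase, the change from B3LYP-D3(BJ)/def2-SVP to ωB97X-D/def2-TZVP//B3LYP-D3(BJ)/def2-SVP raises the barrier, counted from the separated molecules, by 6.8 kcal/mol.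

Does the surrounding medium move the number? You have two solvents here, each treated by two continuum models. Going from the gas phase to a conductor-like polarizable continuum model of acetonitrile at B3LYP-D3(BJ)/def2-SVP, in electronic energy, raises the barrier, counted from the separated molecules, by 1.9 kcal/mol. With the other model of that solvent, going from the gas phase to the SMD (solvation model based on density) continuum model of acetonitrile at B3LYP-D3(BJ)/def2-SVP, in electronic energy, moves the barrier, counted from the separated molecules, by 0.7 kcal/mol, which counts as about the same. In the second solvent, going from the gas phase to a conductor-like polarizable continuum model of toluene at B3LYP-D3(BJ)/def2-SVP, in electronic energy, raises the barrier, counted from the separated molecules, by 1.1 kcal/mol. And with its other model, going from the gas phase to the SMD (solvation model based on density) continuum model of toluene at B3LYP-D3(BJ)/def2-SVP, in electronic energy, moves the barrier, counted from the separated molecules, by 0.8 kcal/mol, which counts as about the same.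

Where does the step lead, then? The path ends with a reaction energy in electronic energy between the minima at the two ends of the path at ωB97M-V/def2-TZVP//B3LYP-D3(BJ)/def2-SVP in the gas phase that comes to 3.8 kcal/mol. Beside it stands a reaction energy in electronic energy between the minima at the two ends of the path at B3LYP-D3(BJ)/def2-SVP in the gas phase that comes to 10.5 kcal/mol.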